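In `O=[C:2]1[CH:6]=[C:4](C(F)(F)F)[C@@H:5]1c1ccoc1>>O=[C:2]=[CH:6]/[C:4](C(F)(F)F)=[CH:5]\c1ccoc1`, the bonds to be made and broken all lie among the labelled atoms C2, C4, C5 and C6. As drawn, from left to right, this step is an electrocyclic ring opening of a cyclobutenone to a vinylketene.

The reactant is a four-membered carbon ring that runs from C2 through C6, C4 and C5 and back to C2. C2 is the carbonyl carbon: it carries a double bond to the oxygen outside the ring and single bonds to C6 and C5. C6 bears one hydrogen and is joined to C4 by the double bond of the ring. C4 carries the trifluoromethyl group and has a single bond to C5. C5 is the saturated ring atom and the one stereocentre of the molecule as drawn. Its substituents are one hydrogen and a furan ring, attached through the furan carbon that stands two bonds from the furan oxygen.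

Four bonds change, and all four belong to the ring of carbons. C2-C5 breaks, and the ring opens. The other three connections remain, each with a new bond order in the drawn structures. C2-C6 rises to a double bond. C4-C5 rises to a double bond. C6-C4 drops to a single bond. The furan ring and the trifluoromethyl group stand outside these changes, and each stays on the carbon that bore it.

The product is an open chain. Its new features are the ketene unit, in which C2 bears two double bonds, one to the oxygen and one to C6, and the alkene C4-C5, in which C5 bears the furan ring and its hydrogen as a doubly bonded carbon. The stereocentre of the reactant has become this double bond.

In this class one molecule passes through the saddle point; level, geometries and harmonic frequencies: B3LYP-D3(BJ)/def2-SVP; an ideal gas, 298.15 K, 1 atm; barriers count from the minimum at the reactant end of the path. A Gibbs free energy of activation adds to the electronic barrier the changes in zero-point energy, thermal enthalpy and, times minus the temperature, entropy. 25.7 kcal/mol in electronic energy, 24.0 kcal/mol in free energy: a correction of -1.7 kcal/mol. Over 96 counted reactions of the class: a median of -1.4 kcal/mol, -2.0 kcal/mol to -1.0 kcal/mol for four in five; here it lies inside that range. Taking 1.4 kcal/mol off the electronic barrier of each of these reactions gave the one in free energy to within 0.6 kcal/mol in at least four cases in five: the margin to keep. What the median correction gives here, 24.3 kcal/mol, misses the computed 24.0 kcal/mol by 0.3 kcal/mol: inside the margin.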